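`C[B@@H-:8](c1ccccc1F)[N+:3](C)=[CH2:2]`

What do the structures require for the making of H8-C2 and the breaking of B8-H8 in `C[B@@H-:8](c1ccccc1F)[N+:3](C)=[CH2:2]>>C[B:8](c1ccccc1F)[N:3](C)[CH3:2]`? As drawn, from left to right, this step is a hydride shift from boron to carbon in the Lewis adduct of a borane and an imine. The step starts from the Lewis adduct of the borane and the imine, and the B-N bond stays; the saddle point and the path are computed here for that adduct alone, in the gas phase. H8 passes from B8 to C2, and C2-N3 drops to a single bond. The reactant `[CH2:2]=[N+:3](C)[B@@H-:8](C)c1ccccc1F` has four groups on B8: H8, a methyl group, N3 and a phenyl ring with fluorine on the ring carbon next to the one bonded to boron. The drawing gives B8 a defined configuration and the formal negative charge. N3 carries the formal positive charge and bears a methyl group, B8 and the doubly bonded C2, a methylene end. Each side of the reaction is neutral overall. In the product `C[B:8](c1ccccc1F)[N:3](C)[CH3:2]` both formal charges are gone, and B8 has three groups: the methyl group, the fluorinated ring and N3. C2 is a methyl group in the product, with the former H8 as its third hydrogen, and N3 bears two methyl groups and B8. Every barrier here is an electronic energy at B3LYP-D3(BJ)/def2-SVP; the geometries are those optimised in the gas phase, and a solvent model enters by single-point energies on them; a barrier is counted from the reactant at its lowest located minimum. From the gas phase to a conductor-like polarizable continuum model of acetonitrile this step's barrier goes from 30.4 kcal/mol to 33.0 kcal/mol, a shift of +2.6 kcal/mol with the change of medium. Across the 108 steps counted in this class, the same change of medium shifts the barrier by +2.7 kcal/mol in the median, and by +1.9 kcal/mol to +3.3 kcal/mol in eight of ten; this step belongs to those counted and lies within that span. With a further step of the class in view, its barrier in the gas phase plus 2.7 kcal/mol stands for the one in the conductor-like model of acetonitrile, plus or minus 0.8 kcal/mol, the span's greatest distance from the median; the margin takes up the spread of the shift: how near a continuum model comes to a real solvent is another matter. This step's barrier by the rule is 30.4 kcal/mol plus 2.7 kcal/mol, which is 33.1 kcal/mol; the barrier computed in the conductor-like model of acetonitrile is 33.0 kcal/mol, so that 0.1 kcal/mol lies between the two, inside the margin; with nothing added the gap would be 2.6 kcal/mol.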